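`COC[C@:9]1(C)[CH:7]=[CH:3][CH2:5][S:4]1(=O)=O>>COC/[C:9](C)=[CH:7]/[CH:3]=[CH2:5].O=[S:4]=O`

`COc1ccc([C@:9]2(C)[CH:7]=[CH:3][CH2:5][S:4]2(=O)=O)cc1>>COc1ccc(/[C:9](C)=[CH:7]/[CH:3]=[CH2:5])cc1.O=[S:4]=O`

The pair shown is made of two reactions of a single class: from left to right as drawn, a cheletropic loss of sulfur dioxide from a 3-sulfolene to a diene each time.

The two members differ in a single group, the one on C9: the methoxymethyl member carries a methoxymethyl group there, the 4-methoxyphenyl member a 4-methoxyphenyl group. The left-hand side of each reaction is one molecule, a five-membered cyclic sulfone. Its ring consists of S4, which bears two oxygens, the quaternary carbon C9, the alkene carbons C7 and C3, and the methylene carbon C5. The right-hand side holds two molecules: sulfur dioxide, which contains S4, and an open-chain diene with the carbon chain C9, C7, C3, C5. In both members the C9-S4 bond is lost and the C5-S4 bond is lost, which opens the ring. C9-C7 rises to a double bond, C3-C5 rises to a double bond, and C7-C3 drops to a single bond. The changed group stands directly on C9 on both sides, and C9 is an atom whose bonds change: on the left it is bonded to S4, on the right it is the substituted end of the diene. In the methoxymethyl member a methylene carbon links the group to C9, and the ether oxygen is bonded to that methylene carbon. In the 4-methoxyphenyl member a carbon of a benzene ring links the group to C9, and the methoxy oxygen stands on the ring carbon para to that link.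

The four numbers rest on the structures optimised at B3LYP-D3(BJ)/def2-SVP, on which the harmonic frequencies are computed at the same level; a reaction energy is, for both members, the difference between the separate, relaxed molecules of the two sides, left-hand side subtracted from right-hand side; neither the level nor the medium changes: each number is a reaction energy at B3LYP-D3(BJ)/def2-SVP in the gas phase; lower means further towards the negative; at 1.0 kcal/mol or less apart, two reaction energies are too close to call; the zero-point-corrected energy of a molecule is its electronic energy together with what its harmonic vibrations hold at absolute zero.

Taken in electronic energy, the reaction energy is 10.3 kcal/mol in the methoxymethyl member's case and 6.6 kcal/mol in the 4-methoxyphenyl member's; the two differ by 3.7 kcal/mol, with the 4-methoxyphenyl member the lower.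

The reaction energies in the zero-point-corrected energy are 6.7 kcal/mol (the methoxymethyl member) and 3.2 kcal/mol (the 4-methoxyphenyl member): the 4-methoxyphenyl member is lower in reaction energy by 3.5 kcal/mol.

The 4-methoxyphenyl member's reaction energy less the methoxymethyl member's equals the energy of an exchange on paper, in which the 4-methoxyphenyl member's reaction runs forwards and the methoxymethyl member's backwards.

The shifts from electronic energy to the zero-point-corrected energy are -3.6 kcal/mol (the methoxymethyl member) and -3.4 kcal/mol (the 4-methoxyphenyl member): the difference goes from -3.7 kcal/mol to -3.5 kcal/mol, a change of 0.2 kcal/mol.

In this class, where 365 pairs of 285 reactions are counted, 0.1 kcal/mol is the median size of a difference's change, 3.4 kcal/mol that of a reaction energy's shift; in eight pairs out of ten the change is 0.3 kcal/mol or less; for the 269 pairs that can be ranked in electronic energy, the ranking in the zero-point-corrected energy is the same in 264, reversed in none and too close to call in 5; this pair was itself counted.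

Given a further pair from this class, the difference in electronic energy serves as the estimate in the zero-point-corrected energy, to within 0.3 kcal/mol eight times out of ten; of the 269 ranked pairs the ranking survives in 264; for a single reaction energy the median shift is 3.4 kcal/mol, two times the difference's 0.1 kcal/mol or more; the accuracy of the harmonic treatment is not what these counts test.

In this pair the difference changes by 0.2 kcal/mol, within the rule's 0.3 kcal/mol; and the 4-methoxyphenyl member keeps the lower reaction energy from electronic energy to the zero-point-corrected energy.

How often such an estimate holds was counted on some computed cases of the class; for further cases it may hold less often.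

On the same geometries the more reliable ωB97M-V/def2-TZVP gives electronic reaction energies of +17.7 kcal/mol for the methoxymethyl member and +14.8 kcal/mol for the 4-methoxyphenyl member.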